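`COC(=O)C[N+:5](=[CH2:7])[O-:8].FC(F)(F)[C:9]#[CH:1]`

Let us start with the ring, for everything in this case happens inside it. Count the reacting atoms with me: C7, N5 and O8 come from one molecule, C1 and C9 from the other, and at the transition state they form a ring of five atoms. The whole reaction is `COC(=O)C[N+:5](=[CH2:7])[O-:8].FC(F)(F)[C:9]#[CH:1]>>COC(=O)C[N:5]1[CH2:7][CH:1]=[C:9](C(F)(F)F)[O:8]1`.

Who brings what? The first reactant, `COC(=O)C[N+:5](=[CH2:7])[O-:8]`, carries a methylene end C7 doubly bonded to N5. N5 bears the formal positive charge, O8 the formal negative one, and the chain with the methyl ester group hangs on N5. The second reactant, `FC(F)(F)[C:9]#[CH:1]`, is an alkyne. C1 is its end with the hydrogen, and C9 holds the trifluoromethyl group.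

Now look at the product, `COC(=O)C[N:5]1[CH2:7][CH:1]=[C:9](C(F)(F)F)[O:8]1`, and read off what must happen. Two bonds form: C7-C1 is a new bond between carbon atoms, and O8-C9 is a new bond from oxygen to carbon. Inside the ring, C7-N5 drops to a single bond. The alkyne bond C1-C9 goes from triple as drawn to double as drawn. The formal charges on N5 and O8 are gone, and the trifluoromethyl group ends up next to the ring oxygen.

That leaves you with questions which the drawings cannot settle. Where along the path does the transition state lie? How high is the climb? How long are the two new bonds at the start of the stretch, and how long are they beyond the top?

Two conventions, before any number is read. For the energies, the level is B3LYP-D3(BJ)/def2-SVP in the gas phase and the energies are given in electronic energy, unless something else is named; a barrier is counted from the complex of the two partners. For the bonds, by bond order is meant the Wiberg bond order in the IAO basis.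

Begin at the reactant end, and keep your eyes on the two gaps that have to close, from C7 to C1 and from O8 to C9. In the calculation, 1% into the stretch of the path in which the bonds change, the electronic energy at B3LYP-D3(BJ)/def2-SVP in the gas phase stands at 2.9 kcal/mol above the complex of the two partners; C7-C1 is 2.72 Å long (bond order 0.07), O8-C9 is 2.47 Å long (0.07).

Where is the top? The computed path has its answer: the transition state lies at 38% of the stretch of the path in which the bonds change. By the measure of the bonds themselves, judged by how far the bond changes have come, the transition state is early. Does anything interrupt the journey, a resting place between the two bond formations? Here the path runs in one stage.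

What of each new bond taken alone? For the carbon-carbon contact, C7-C1 is half changed at 51% of the stretch of the path in which the bonds change. For the oxygen-carbon contact, O8-C9 is half changed at 59% of that stretch.

Next, move past the top and look again at the same two distances and their bond orders, and at the energy beside them. The optimised path shows that 74% into the stretch of the path in which the bonds change, the electronic energy at B3LYP-D3(BJ)/def2-SVP in the gas phase stands at 13.0 kcal/mol below the complex of the two partners; C7-C1 is 1.76 Å long (bond order 0.84), O8-C9 is 1.77 Å long (0.72).

One question is still open: how high is the climb? The path's own level yields an 8.5 kcal/mol barrier in electronic energy above the complex of the two partners at B3LYP-D3(BJ)/def2-SVP in the gas phase. A second level, applied to the same geometries, returns an 11.4 kcal/mol barrier in electronic energy above the complex of the two partners at ωB97M-V/def2-TZVP//B3LYP-D3(BJ)/def2-SVP in the gas phase.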